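`C=C[N:5]=[N+:2]=[N-:1].C/[CH:3]=[CH:8]\[N+](=O)[O-]>>C=C[N:5]1[N:2]=[N:1][C@@H:8]([N+](=O)[O-])[C@H:3]1C`

`C=C[N:5]=[N+:2]=[N-:1].CCC(=O)/[CH:8]=[CH:3]\C>>C=C[N:5]1[N:2]=[N:1][C@H:8](C(=O)CC)[C@@H:3]1C`

The pair shown is made of two reactions of a single class: from left to right as drawn, a 1,3-dipolar cycloaddition of an azide to an alkene each time.

One group is swapped between these two drawings: the nitro member carries a nitro group where the propanoyl member carries a propanoyl group, a ketone carbonyl with an ethyl chain on it. On the left-hand side of each reaction stand two molecules. One is ethenyl azide, its azide chain running N5, N2, N1, with the ethenyl group on N5. The other is an alkene, C3 double-bonded to C8, with a methyl group on C3 and the swapped group on C8. On the right-hand side stands one molecule, built on a five-membered ring of N5, N2, N1, C8 and C3. It has two bonds that the left-hand side lacks: N5-C3 and N1-C8. No two atoms lose their bond. C3-C8 drops to a single bond, N5-N2 drops to a single bond, and the formal charges on N2 and N1 are gone. The swapped group stands directly on C8 on both sides, on an atom whose bonds change: through its nitrogen in the nitro member, through its carbonyl carbon in the propanoyl member. On the right-hand side that carbon is the ring atom bonded to N1.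

Reactants and products keep the structures optimised at B3LYP-D3(BJ)/def2-SVP, at whichever level their energy is computed; only the level changes; the reaction energies stay electronic and in the gas phase; right-hand side less left-hand side, taken between the separate, relaxed molecules of the two sides: that is either member's reaction energy; reaction energies are ranked with their signs, the more negative being the lower, and not ranked at 1.0 kcal/mol or less apart.

Taken at M06-2X/def2-TZVP, the reaction energy is -27.4 kcal/mol in the nitro member's case and -28.6 kcal/mol in the propanoyl member's; the difference comes to 1.2 kcal/mol, and the lower value belongs to the propanoyl member.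

For the reaction energy at ωB97M-V/def2-TZVP the calculation returns -30.6 kcal/mol for the nitro member and -31.4 kcal/mol for the propanoyl member; the two differ by 0.8 kcal/mol: too close to call.

On paper, the propanoyl member's reaction forwards and the nitro member's backwards add up to an exchange, whose energy is the propanoyl member's reaction energy less the nitro member's.

Putting ωB97M-V/def2-TZVP in place of M06-2X/def2-TZVP shifts the nitro member's reaction energy by -3.2 kcal/mol and the propanoyl member's by -2.8 kcal/mol; the difference between the two changes by 0.4 kcal/mol, from -1.2 kcal/mol to -0.8 kcal/mol.

For this class the count runs over 490 pairs, which draw on 505 reactions: 0.2 kcal/mol is the median size of a difference's change, 3.4 kcal/mol that of a reaction energy's shift; in eight pairs out of ten the change is 0.4 kcal/mol or less; ranking is possible at M06-2X/def2-TZVP for 333 pairs: at ωB97M-V/def2-TZVP the ranking comes out the same in 317, opposite in none, too close to call in 16; this pair was itself counted.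

On a further pair from this class, take the difference at ωB97M-V/def2-TZVP to be its value at M06-2X/def2-TZVP: within 0.4 kcal/mol of that value eight times out of ten; the ranking is kept in 317 of 333 ranked pairs; the 0.2 kcal/mol of a difference compares with 3.4 kcal/mol for a reaction energy on its own: at least double; the 0.4 kcal/mol reflects how the differences scatter, not how accurate either level is.

This pair's own difference changes by 0.4 kcal/mol between the two settings, within the rule's 0.4 kcal/mol; the propanoyl member lies lower at M06-2X/def2-TZVP, while at ωB97M-V/def2-TZVP no lower member can be named.

How often such an estimate holds was counted on some computed cases of the class; for further cases it may hold less often.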